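`Fc1ccc([C:4]#[N+:2][CH2-:7])cc1.COC(=O)C[C:5]#[CH:1]>>COC(=O)C[C:5]1=[CH:1][CH2:7][N:2]=[C:4]1c1ccc(F)cc1`

`[CH:4]#[N+:2][CH2-:7].COC(=O)C[C:5]#[CH:1]>>COC(=O)C[C:5]1=[CH:1][CH2:7][N:2]=[CH:4]1`

The two reactions drawn here belong to one class: read from left to right, each is a 1,3-dipolar cycloaddition of a nitrile ylide to an alkyne.

The single change between the two structures is the group on C4: the 4-fluorophenyl member carries a 4-fluorophenyl group on that carbon, and the hydrogen member carries a hydrogen atom. In each ylide, C4 is joined by a triple bond to N2, which bears a formal positive charge, and N2 is joined by a single bond to C7, a methylene carbon with a formal negative charge. The partner is the same molecule in both members, a terminal alkyne and methyl ester. Its C1 carries a hydrogen atom and is triple-bonded to C5, and C5 carries a methylene group that links it to the ester group.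

In both members, two bonds form, C4-C5 and C7-C1, and no bond breaks as drawn. C5-C1, a triple bond in the alkyne, is a double bond in the product, and the triple bond between carbon and nitrogen in the ylide is a double bond there too. The changed group therefore stands directly on an atom that gains a bond, and C4 is the ylide's end opposite C7.

Each product is a neutral molecule with a five-membered ring of four carbons and one nitrogen. In it, C7 is a methylene carbon between C1 and N2, and the side chain bearing the ester group stays on C5, outside the ring. C4 keeps its group, the 4-fluorophenyl group in one product and hydrogen in the other.

Gaps of 1.0 kcal/mol or less are left uncalled; the barriers are given in electronic energy, all of them at B3LYP-D3(BJ)/def2-SVP; for either member a barrier is the height above the separated molecules; the geometries come from the gas phase for both media.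

In the gas phase, the 4-fluorophenyl member has a barrier of 2.3 kcal/mol and the hydrogen member one of 5.2 kcal/mol: the 4-fluorophenyl member has the lower barrier, by 2.9 kcal/mol.

In a conductor-like polarizable continuum model of acetonitrile the barrier is 4.6 kcal/mol for the 4-fluorophenyl member and 8.4 kcal/mol for the hydrogen member; the gap is 3.8 kcal/mol, and the lower barrier is the 4-fluorophenyl member's.

Going from the gas phase to the conductor-like model of acetonitrile, the barrier of the 4-fluorophenyl member moves by +2.3 kcal/mol, that of the hydrogen member by +3.2 kcal/mol; the gap between the two, counted as the hydrogen member's barrier less the 4-fluorophenyl member's, changes from +2.9 kcal/mol to +3.8 kcal/mol, by 0.9 kcal/mol.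

Among 242 counted pairs that 245 reactions of the class form, barriers move by 1.8 kcal/mol in the median, gaps by 0.4 kcal/mol, each taken without its sign; in eight of ten pairs the gap moves by 0.8 kcal/mol at most; of the 167 pairs whose gap is called in the gas phase, the order in the conductor-like model of acetonitrile is the same in 154, the reverse in none and too close to call in 13; the class's count takes in this pair too.

For a further pair of this class, the estimate of the gap in the conductor-like model of acetonitrile is the gap in the gas phase, to within 0.8 kcal/mol in eight cases of ten; a single barrier is another matter: its median move, 1.8 kcal/mol, is at least twice the gap's, 0.4 kcal/mol; these numbers are on the change of medium alone, not on how true the continuum model is.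

This pair's gap moves by 0.9 kcal/mol, beyond the allowance of 0.8 kcal/mol; the 4-fluorophenyl member has the lower barrier in the gas phase and in the conductor-like model of acetonitrile alike: the order holds.

How often such an estimate holds was counted on some computed cases of the class; for further cases it may hold less often.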